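The forecaster in this case could see the two structures, the bonds that change, the level, the medium and the trans shape of the path in question. It could see no energy, no length and no bond order from the calculation. The step as drawn is `O=C[C:9](/[CH:3]=[CH:6]/COC[CH:1]=[CH2:8])=[CH2:7]>>O=C[C:9]1=[CH:3][C@H:6]2COC[C@@H:1]2[CH2:8][CH2:7]1`.

The step drawn here, read from left to right, is an intramolecular Diels-Alder reaction.

The reactant is an open chain. C7 is a terminal methylene carbon, double-bonded to C9, and C9 carries the aldehyde group and is joined to C3, which is double-bonded to C6. From C6 a methylene, an ether oxygen and a second methylene lead to C1, and C1 is double-bonded to the terminal carbon C8. Two new bonds close, C6-C1 and C7-C8. In the drawn product C3-C9 is a double bond, while C9-C7, C6-C3 and C1-C8 are single bonds. The product carries a six-membered carbocycle fused to a five-membered ring that holds the ether oxygen.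

The forecaster read the four carbons from C7 to C6 as the diene and the vinyl group as the dienophile. It judged the electronic pairing to be weak. It reasoned that the aldehyde group would pull electron density out of the diene, and that a plain terminal alkene offered no strong polarization to lower the barrier. It thought the tether would help entropically. The forecaster also thought that a trans ring fusion would cost more than a cis fusion. It therefore expected a barrier somewhat above that of a typical activated case.

The forecaster turned next to the two new bonds. It argued that C6-C1 stood next to the tether and should run ahead of C7-C8. It expected C6-C1 to be the shorter of the two at the transition state. The forecaster pictured both distances as well beyond bonding and the diene as clearly bent toward the dienophile. It concluded that the transition state should sit midway along the path.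

The energies come first. Energies are given in electronic energy at ωB97M-V/def2-TZVP//B3LYP-D3(BJ)/def2-SVP in the gas phase and a barrier is counted from the minimum at the reactant end of the path, unless something else is named. The calculation gives a 19.0 kcal/mol barrier at ωB97M-V/def2-TZVP//B3LYP-D3(BJ)/def2-SVP in the gas phase, in electronic energy, above the minimum at the reactant end of the path. The blind forecast of 27.0 kcal/mol for the barrier in electronic energy above the minimum at the reactant end of the path at ωB97M-V/def2-TZVP//B3LYP-D3(BJ)/def2-SVP in the gas phase proved 8.0 kcal/mol too high. The energy balance of the whole step is a -45.1 kcal/mol reaction energy at ωB97M-V/def2-TZVP//B3LYP-D3(BJ)/def2-SVP in the gas phase, in electronic energy, between the minima at the two ends of the path.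

The geometry of the saddle point is the next question. The optimised structure has C6-C1 at 2.28 Å at the transition state. The forecast of 2.15 Å for C6-C1 proved 0.13 Å too short, which counts as a hit. The second new bond appears as C7-C8 at 2.29 Å. The forecast of 2.35 Å for C7-C8 proved 0.06 Å too long, which counts as a hit. C6-C1 at the transition state, 2.28 Å, and C7-C8, 2.29 Å, are about the same. The finished bonds appear as C6-C1 at 1.53 Å at the product end of the path and C7-C8 at 1.54 Å.

Lengths alone leave the electronic side of the step open, so the bond orders deserve a look. Bond orders are Wiberg bond orders in the IAO basis and charges are IAO charges, at B3LYP-D3(BJ)/def2-SVP. For the two new bonds the computed structure shows C6-C1 with a bond order of 0.28 at the transition state and C7-C8 with a bond order of 0.35. Within the diene unit stand C3-C9 with a bond order of 1.28, C6-C3 with a bond order of 1.55 and C9-C7 with a bond order of 1.47. The double bond of the vinyl group appears as C1-C8 with a bond order of 1.57.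

The vinyl carbons can also be followed by their charges. The carbon on the tether shows a charge of -0.14 e on C1 at the reactant end of the path and a charge of -0.12 e on C1 at the transition state. Its terminal neighbour shows a charge of -0.29 e on C8 at the reactant end of the path and a charge of -0.29 e on C8 at the transition state.

What remains is the course of the path and the place of the saddle point on it. Along the path the bonds change in one stage. C6-C1 has made 28% of its change in bond order at the transition state, and C7-C8 has made 34% of its change in bond order. By this measure, the forecast that C6-C1 would run ahead of C7-C8 does not hold. On average the two forming bonds stand at 31% of their change in bond order. The blind forecast that the transition state would be central does not hold: the transition state is early.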